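This step starts at the reactant end of the path, with the silane on the left of the drawing, and the whole change reads `CC/[CH:6]=[CH:7]/[CH2:9][SiH:2](C)C>>CC[C@H:6]([CH:7]=[CH2:9])[SiH:2](C)C`. The step drawn here, read from left to right, is a 1,3-silyl shift of an allylsilane.

Take the left side. Si2 carries two methyl groups and one hydrogen, and its fourth bond goes to the methylene carbon C9. C9 is joined to C7, and C7 is double-bonded to C6, which bears an ethyl group and one hydrogen. That double bond is drawn trans.

Now the right side. Si2 still has its two methyl groups and its hydrogen, but its fourth bond goes to C6. C6 keeps the ethyl group, and it now carries four different groups, so it is a stereocentre, drawn with one configuration. C7 and C9 form a double bond at the end of the chain, and C9 is a terminal methylene. So silicon starts on one end of the three carbons C9, C7 and C6 and finishes on the other end.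

Si2-C6 forms and Si2-C9 breaks. In the drawing, C7-C6 drops to a single bond and C9-C7 rises to a double bond. The ethyl group and the methyl groups on silicon keep their bonds. All of that is read straight off the drawing. What the drawing leaves open is how the energy runs along the way.

For what comes, energies are given in electronic energy at B3LYP-D3(BJ)/def2-SVP in the gas phase, unless something else is named, and a barrier is counted from the minimum at the reactant end of the path. The charges are IAO charges and the bond orders are of Wiberg's kind, in the IAO basis.

The atoms to watch are Si2, C6 and C9. 3% into the stretch of the path in which the bonds change, the electronic energy at B3LYP-D3(BJ)/def2-SVP in the gas phase stands at 26.9 kcal/mol above the minimum at the reactant end of the path; Si2-C6 is 2.83 Å long (bond order 0.03), Si2-C9 is 1.94 Å long (0.78).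

Where does the transition state lie? The transition state lies at 52% of the stretch of the path in which the bonds change. Judged by how far the bond changes have come, the transition state is central. The path runs in one stage.

What does it cost to walk silicon across those three carbons, and how high does the path climb? The climb comes out as a barrier of 51.0 kcal/mol in electronic energy above the minimum at the reactant end of the path at B3LYP-D3(BJ)/def2-SVP in the gas phase. Alongside it stands a barrier of 49.0 kcal/mol in electronic energy above the minimum at the reactant end of the path at ωB97M-V/def2-TZVP//B3LYP-D3(BJ)/def2-SVP in the gas phase.

Back to Si2, C6 and C9. 75% into the stretch of the path in which the bonds change, the electronic energy at B3LYP-D3(BJ)/def2-SVP in the gas phase stands at 41.7 kcal/mol above the minimum at the reactant end of the path; Si2-C6 is 2.12 Å long (bond order 0.58), Si2-C9 is 2.60 Å long (0.08).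

The point at 75% of that stretch is not the path's end: its energy stands 38.9 kcal/mol above the minimum at the product end of the path. For the whole step, the calculation finds a reaction energy in electronic energy between the minima at the two ends of the path at B3LYP-D3(BJ)/def2-SVP in the gas phase that comes to 2.8 kcal/mol.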